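In `[O:4]=[CH2:5].C=[CH:6][NH:1]C(N)=O>>C=[CH:6][O:4][CH2:5][NH:1]C(N)=O`, two bonds have to be made, C5-N1 and C6-O4, and one has to be broken, N1-C6. What is called its class here: steps of two public data sets, computed anew, whose bonds form, break and change in order between the same elements and in the same pattern as this one's. One reactant, `[CH2:5]=[O:4]`, is formaldehyde: C5 carries two hydrogens and is doubly bonded to O4, and O4 carries nothing else. The other reactant, `C=[CH:6][NH:1]C(N)=O`, is a vinylurea. Its nitrogen N1 has three neighbours: one hydrogen, the carbonyl carbon of the urea and the vinyl carbon C6. C6 bears one hydrogen and is doubly bonded to an unlabelled methylene end. The carbonyl carbon on N1 also carries the carbonyl oxygen and an amino group. That carbon, its oxygen, its amino group and the methylene end stand outside the list of reacting atoms, and each is drawn the same way on both sides of the arrow. Neither reactant carries a formal charge, and neither does the product. The four reacting atoms are C5, O4, C6 and N1, and at the saddle point they form a ring of four atoms. The product, `C=[CH:6][O:4][CH2:5][NH:1]C(N)=O`, holds every atom of both reactants, and no hydrogen changes its place. N1-C6 breaks, and the vinyl group now stands on O4 through the new bond C6-O4. C5-O4 drops to a single bond, and the new bond C5-N1 links the former formaldehyde carbon to the urea nitrogen. O4 is now the oxygen of a vinyl ether and bears two carbons, C5 and C6. C5 is a methylene group between O4 and N1, and N1 bears C5, its hydrogen and the carbonyl carbon. Geometries from B3LYP-D3(BJ)/def2-SVP; on them electronic energies in the gas phase, barriers from the separated molecules. This step's barrier is 53.0 kcal/mol at M06-2X/def2-TZVP and 52.2 kcal/mol at ωB97M-V/def2-TZVP: it moves by -0.8 kcal/mol. That move has a median of -1.0 kcal/mol in its class (121 steps computed alike) and runs from -2.4 kcal/mol to -0.1 kcal/mol in eight of ten: this step lies inside that span. What to allow for on a next step of this class computed alike: 1.4 kcal/mol around the barrier at M06-2X/def2-TZVP with the class's median added, as in eight of ten or more of these steps. This step's own sum, 52.0 kcal/mol, misses its barrier at ωB97M-V/def2-TZVP by 0.2 kcal/mol: within the allowance; with nothing added the two barriers lie 0.8 kcal/mol apart; this step is one of the 121 steps counted.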